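Every atom keeps its partners across this step, and one drawing serves for both ends: `Fc1cccc(F)c1Cn1c(-c2c(F)cccc2F)nc2c([CH2:1][N:3]([CH3:4])[C:5](=[O:2])[CH3:6])cccc21`. OrbMol v2 (a neural network potential) supplied both geometries and energies. We read the frame first. A benzimidazole sits at the centre. One ring nitrogen carries a benzyl group with fluorine on both ortho positions, and the carbon between the ring nitrogens carries a phenyl ring with the same pair of fluorines. On the benzene ring of the core, at the carbon beside the ring fusion, hangs the methylene C1, and C1 leads to N3. N3 also holds the methyl C4 and the acetyl carbon C5, which carries O2 and the methyl C6. The motion is a rotation around the carbon-nitrogen bond in a tertiary amide. The axis is C5-N3: C1 and C4 sit at one end of it, O2 and C6 at the other.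

Which of those groups faces O2 at each end? How far do they swing on the way over? What happens at N3 and along C5-N3, and do the neighbouring bonds respond? How much energy does the passage cost, and how far apart do the two ends lie?

We take these in order. In the first minimum C1 stands on the side of O2, and in the second minimum C4 does. Now we walk the path. At the transition state C1 and C4 straddle the carbonyl plane and lean toward O2. The torsion O2-C5-N3-C4 reads 66° at the saddle, against about 175° in the first minimum and about 0° in the second minimum. At the saddle point the dihedral angle O2-C5-N3-C1 comes to -63°; it is about 0° in the first minimum and about -170° in the second minimum. We watch the centre of the motion. C5-N3 passes from 1.36 Å through 1.44 Å in the transition state to 1.36 Å. The angle sum at N3 reads about 340° at the saddle point, against 360° in the first minimum and 359° in the second minimum. We turn to the bonds around the carbonyl carbon. C5-O2 comes to 1.20 Å at the saddle, against 1.22 Å in the first minimum and 1.22 Å in the second minimum. C5-C6 is 1.51 Å in the first minimum, 1.50 Å in the transition state and 1.52 Å in the second minimum.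

That completes the shape, and we move to the energy. OrbMol v2 imitates ωB97M-V with def2-TZVPD. We now draw the profile on the board. Counting starts at the first minimum, in gas-phase electronic energy. Our path climbs to a saddle point 18.6 kcal/mol above the start. One initial conformer lies behind the barrier. We mark the far end of the profile. The second minimum sits 1.2 kcal/mol above the first. That leaves a return barrier of 17.4 kcal/mol. Just one of the two ways over the top was followed.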